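`CC(=O)[CH:4]=[N+:5]=[N-:1].C[C:7](C)=[CH:8]C(=O)C(F)(F)F`

A ring of five reacting atoms, C4, N5, N1, C8 and C7, stands at the saddle point of the step `CC(=O)[CH:4]=[N+:5]=[N-:1].C[C:7](C)=[CH:8]C(=O)C(F)(F)F>>CC(=O)[C@H:4]1[N:5]=[N:1][C@H:8](C(=O)C(F)(F)F)[C:7]1(C)C`. As drawn, from left to right, this step is a 1,3-dipolar cycloaddition of a diazo compound to an alkene. The diazo compound carries an acetyl group on C4, which also bears one hydrogen; N5 has the formal positive charge and N1 the formal negative one. In the alkene, C7 carries two methyl groups, while C8 bears one hydrogen and a trifluoroacetyl group. Read from the drawing, C4-C7 forms, N1-C8 forms, C4-N5 drops to a single bond and C7-C8 drops to a single bond. The drawn product is a five-membered ring in which N5 and N1 are joined by a double bond.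

The saddle point and the minima on both sides were optimised at B3LYP-D3(BJ)/def2-SVP, in the gas phase; each other level named here is a single point on those structures. How high is the barrier at the level of the geometry, what do the other levels give for the same saddle point, and how far does each stand from the level of the geometry? Unless something else is named, an energy here is an electronic energy at B3LYP-D3(BJ)/def2-SVP in the gas phase and a barrier is counted from the separated molecules.

The level of the geometry gives the step a barrier that comes to 13.3 kcal/mol above the separated molecules, in electronic energy at B3LYP-D3(BJ)/def2-SVP in the gas phase. Taking the dispersion term away yields a barrier that comes to 23.9 kcal/mol above the separated molecules, in electronic energy at B3LYP/def2-SVP//B3LYP-D3(BJ)/def2-SVP in the gas phase. A second functional on the same basis set gives a barrier that comes to 12.3 kcal/mol above the separated molecules, in electronic energy at PBE0-D3(BJ)/def2-SVP//B3LYP-D3(BJ)/def2-SVP in the gas phase. That functional with a second basis set gives a barrier that comes to 15.8 kcal/mol above the separated molecules, in electronic energy at PBE0-D3(BJ)/def2-TZVP//B3LYP-D3(BJ)/def2-SVP in the gas phase. A third functional, back on the first basis set, gives a barrier that comes to 15.6 kcal/mol above the separated molecules, in electronic energy at ωB97X-D/def2-SVP//B3LYP-D3(BJ)/def2-SVP in the gas phase. The remaining single point brings another functional and another basis set, and it gives a barrier that comes to 14.3 kcal/mol above the separated molecules, in electronic energy at M06-2X/6-31G(d)//B3LYP-D3(BJ)/def2-SVP in the gas phase.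

Now the two ends of the step. The level of the geometry has a -16.5 kcal/mol reaction energy between the separate, relaxed molecules of the two sides, in electronic energy at B3LYP-D3(BJ)/def2-SVP in the gas phase, and the single point with the dispersion term taken away has a -6.4 kcal/mol reaction energy between the separate, relaxed molecules of the two sides, in electronic energy at B3LYP/def2-SVP//B3LYP-D3(BJ)/def2-SVP in the gas phase. The second functional has a -24.4 kcal/mol reaction energy between the separate, relaxed molecules of the two sides, in electronic energy at PBE0-D3(BJ)/def2-SVP//B3LYP-D3(BJ)/def2-SVP in the gas phase on the first basis set and a -19.2 kcal/mol reaction energy between the separate, relaxed molecules of the two sides, in electronic energy at PBE0-D3(BJ)/def2-TZVP//B3LYP-D3(BJ)/def2-SVP in the gas phase on the second. The third functional has a -25.1 kcal/mol reaction energy between the separate, relaxed molecules of the two sides, in electronic energy at ωB97X-D/def2-SVP//B3LYP-D3(BJ)/def2-SVP in the gas phase, and the remaining single point has a -26.5 kcal/mol reaction energy between the separate, relaxed molecules of the two sides, in electronic energy at M06-2X/6-31G(d)//B3LYP-D3(BJ)/def2-SVP in the gas phase.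

What separates each level from the level of the geometry at this saddle point? For the dispersion term alone, at B3LYP-D3(BJ)/def2-SVP, in electronic energy, the D3(BJ) dispersion term lowers the barrier, counted from the separated molecules, by 10.6 kcal/mol. For the second functional on the first basis set, set against B3LYP-D3(BJ)/def2-SVP, PBE0-D3(BJ)/def2-SVP//B3LYP-D3(BJ)/def2-SVP moves the barrier, counted from the separated molecules, by 1.0 kcal/mol: the two values count as about the same; both barriers are in electronic energy in the gas phase. On the second basis set, set against B3LYP-D3(BJ)/def2-SVP, PBE0-D3(BJ)/def2-TZVP//B3LYP-D3(BJ)/def2-SVP raises the barrier, counted from the separated molecules, by 2.5 kcal/mol; both barriers are in electronic energy in the gas phase. For the third functional, set against B3LYP-D3(BJ)/def2-SVP, ωB97X-D/def2-SVP//B3LYP-D3(BJ)/def2-SVP raises the barrier, counted from the separated molecules, by 2.3 kcal/mol; both barriers are in electronic energy in the gas phase. For the remaining single point, set against B3LYP-D3(BJ)/def2-SVP, M06-2X/6-31G(d)//B3LYP-D3(BJ)/def2-SVP moves the barrier, counted from the separated molecules, by 1.0 kcal/mol: the two values count as about the same; both barriers are in electronic energy in the gas phase.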